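The ring of reacting atoms at the saddle point of `C[C:4](C)=[CH2:7].N[CH:5]1C[CH:1]1[CH3:2]>>C[C:4](C)([CH3:7])[CH:5](N)C[CH:1]=[CH2:2]` has six members: C7, C4, C5, C1, C2 and H2. I read the structures next. The alkene carries two methyl groups on C4 and ends in the methylene carbon C7. The other molecule holds a three-membered ring: C5 bears the amino group, C1 bears the methyl carbon C2, and one methylene completes the ring.

Now I go through the bonds. C2-H2 breaks and the C7-H2 bond forms. C5-C1 breaks, so the three-membered ring opens. C4-C5 forms. C1-C2 rises to a double bond, and C4-C7 drops to a single bond. I count two bonds that form and two that break. The product has a terminal alkene, and C4 bears three methyl groups.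

That settles the bonds. Height comes next. The saddle point and the minima on both sides were optimised at B3LYP-D3(BJ)/def2-SVP, and every other level is a single point on those geometries. How high is the barrier at the geometry's own level? What does each other level give? How far does each stand from the first?

The level is B3LYP-D3(BJ)/def2-SVP in the gas phase and the energies are given in electronic energy, unless something else is named; a barrier is counted from the separated molecules. The saddle point carries a barrier of 58.3 kcal/mol in electronic energy above the separated molecules at B3LYP-D3(BJ)/def2-SVP in the gas phase.

I start with the level that shares its basis set with the geometry's own. On those same geometries, the calculation brings a barrier of 68.4 kcal/mol in electronic energy above the separated molecules at B3LYP/def2-SVP//B3LYP-D3(BJ)/def2-SVP in the gas phase. Now I change basis set and take the two remaining levels in turn. The first of them gives a barrier of 70.4 kcal/mol in electronic energy above the separated molecules at M06-2X/def2-TZVP//B3LYP-D3(BJ)/def2-SVP in the gas phase. The second gives a barrier of 71.6 kcal/mol in electronic energy above the separated molecules at ωB97M-V/def2-TZVP//B3LYP-D3(BJ)/def2-SVP in the gas phase.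

Now the shifts, in the same order. In electronic energy in the gas phase, the change from B3LYP-D3(BJ)/def2-SVP to B3LYP/def2-SVP//B3LYP-D3(BJ)/def2-SVP raises the barrier, counted from the separated molecules, by 10.1 kcal/mol. Next, in electronic energy in the gas phase, the change from B3LYP-D3(BJ)/def2-SVP to M06-2X/def2-TZVP//B3LYP-D3(BJ)/def2-SVP raises the barrier, counted from the separated molecules, by 12.0 kcal/mol. Then, in electronic energy in the gas phase, the change from B3LYP-D3(BJ)/def2-SVP to ωB97M-V/def2-TZVP//B3LYP-D3(BJ)/def2-SVP raises the barrier, counted from the separated molecules, by 13.3 kcal/mol.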